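`CC(C)Cc1cc[c:3]([C:2](=O)[N:1]=[N+:9]=[N-:7])cc1`

Take C3-N1, C3-C2 and N1-N9 in `CC(C)Cc1cc[c:3]([C:2](=O)[N:1]=[N+:9]=[N-:7])cc1>>CC(C)Cc1cc[c:3]([N:1]=[C:2]=O)cc1.[N:9]#[N:7]`: which of these bonds has to be made, and which has to be broken? The step drawn here, read from left to right, is a Curtius rearrangement. What do you have on the left? One molecule, an acyl azide built on a six-membered benzene ring, with an isobutyl group on the ring carbon opposite the acyl group. C3 is the ring carbon that bears the acyl carbon C2, and C2 carries a double bond to oxygen and a single bond to N1. From N1 runs the azide chain N1, N9, N7, with a formal plus charge on N9 and a formal minus charge on N7. And on the right? You have two molecules, an aryl isocyanate and dinitrogen. In the isocyanate, N1 stands between the ring carbon C3 and the carbon C2. Dinitrogen is N9 and N7 alone, and neither atom bears a formal charge. Now you can answer the question. C3-N1 forms, and this new bond joins the ring to the nitrogen. C3-C2 breaks, and C3 passes from C2 to N1. N1-N9 breaks, which sets N9 and N7 free as one molecule. C2-N1 rises to a double bond, and N9-N7 rises to a triple bond. What sits at the reacting atoms at the end? C2 has two double bonds, one to N1 and one to oxygen, and N1 has a single bond to C3. The geometries come from B3LYP-D3(BJ)/def2-SVP and stay the same at both levels; the energies are electronic, in the gas phase; by reaction energy is meant the difference between the separate, relaxed molecules of the two sides. From B3LYP-D3(BJ)/def2-SVP to ωB97M-V/def2-TZVP this step's reaction energy goes from -43.4 kcal/mol to -52.3 kcal/mol; that is a shift of -8.9 kcal/mol. Among the 224 steps counted for this class, the same change of level shifts the reaction energy by -9.1 kcal/mol in the median, by -9.6 kcal/mol to -8.6 kcal/mol in eight of ten; this step, one of those counted, lies inside that span. Given a further step of the class, the class's rule gives its reaction energy at ωB97M-V/def2-TZVP as the one at B3LYP-D3(BJ)/def2-SVP less 9.1 kcal/mol, allowing 0.5 kcal/mol, that span's farthest reach from its median; such a margin covers the move from one level to the other and says nothing of the error left at the second. For this step the rule yields -43.4 kcal/mol less 9.1 kcal/mol, that is -52.5 kcal/mol, where ωB97M-V/def2-TZVP gives -52.3 kcal/mol, a gap of 0.2 kcal/mol, inside the margin.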